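In `CC(=O)/[CH:7]=[N+:8](\C)[CH2-:6]`, C7 carries an acetyl group and is bonded to N8, which bears a methyl group, while C6 is a methylene end with no substituent. The drawing puts a formal positive charge on N8 and a formal negative charge on C6. In `C/[CH:2]=[CH:3]\OC(F)(F)F`, C2 carries a methyl group and C3 a trifluoromethoxy group, attached through its oxygen. The step as drawn is `CC(=O)/[CH:7]=[N+:8](\C)[CH2-:6].C/[CH:2]=[CH:3]\OC(F)(F)F>>CC(=O)[C@H:7]1[N:8](C)[CH2:6][C@@H:3](OC(F)(F)F)[C@H:2]1C`. As drawn, from left to right, this step is a 1,3-dipolar cycloaddition of an azomethine ylide to an alkene. Reading the labels across the arrow, C7 is bonded to C2 and C6 to C3 in the product, so two bonds form, C7-C2 and C6-C3, and a five-membered ring closes through N8. C2-C3 and C7-N8 each drop to a single bond. The acetyl group stays on C7, the methyl group on C2 and the trifluoromethoxy group on C3, and the product carries no formal charges.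

The saddle point and the minima on both sides were optimised at B3LYP-D3(BJ)/def2-SVP. The saddle point is endo, with the methyl group as reference, and s-cis at the carbonyl group on C7. Every other level is a single point on these geometries. Three questions are open. How high is the barrier at the level of the geometries? What does the reaction energy come to there? And how far from these values does each further level lie?

The setting, unless another is named: electronic energy, B3LYP-D3(BJ)/def2-SVP, the gas phase, with a barrier measured from the separated molecules. The calculation starts from a barrier of 2.3 kcal/mol above the separated molecules, in electronic energy at B3LYP-D3(BJ)/def2-SVP in the gas phase. Beside it stands a -54.7 kcal/mol reaction energy between the separate, relaxed molecules of the two sides, in electronic energy at B3LYP-D3(BJ)/def2-SVP in the gas phase.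

Three further levels remain, taken one functional after another. The first of them yields a barrier of 12.4 kcal/mol above the separated molecules, in electronic energy at B3LYP/6-31G(d)//B3LYP-D3(BJ)/def2-SVP in the gas phase. For the step as a whole, it has a -46.0 kcal/mol reaction energy between the separate, relaxed molecules of the two sides, in electronic energy at B3LYP/6-31G(d)//B3LYP-D3(BJ)/def2-SVP in the gas phase. In electronic energy in the gas phase, the change from B3LYP-D3(BJ)/def2-SVP to B3LYP/6-31G(d)//B3LYP-D3(BJ)/def2-SVP raises the barrier, counted from the separated molecules, by 10.1 kcal/mol.

The second single point returns a barrier of 6.8 kcal/mol above the separated molecules, in electronic energy at M06-2X/def2-TZVP//B3LYP-D3(BJ)/def2-SVP in the gas phase. Its counterpart for the step as a whole is a -55.5 kcal/mol reaction energy between the separate, relaxed molecules of the two sides, in electronic energy at M06-2X/def2-TZVP//B3LYP-D3(BJ)/def2-SVP in the gas phase. In electronic energy in the gas phase, the change from B3LYP-D3(BJ)/def2-SVP to M06-2X/def2-TZVP//B3LYP-D3(BJ)/def2-SVP raises the barrier, counted from the separated molecules, by 4.5 kcal/mol.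

The third single point comes to a barrier of 6.1 kcal/mol above the separated molecules, in electronic energy at ωB97M-V/def2-TZVP//B3LYP-D3(BJ)/def2-SVP in the gas phase. With it goes a -61.3 kcal/mol reaction energy between the separate, relaxed molecules of the two sides, in electronic energy at ωB97M-V/def2-TZVP//B3LYP-D3(BJ)/def2-SVP in the gas phase. In electronic energy in the gas phase, the change from B3LYP-D3(BJ)/def2-SVP to ωB97M-V/def2-TZVP//B3LYP-D3(BJ)/def2-SVP raises the barrier, counted from the separated molecules, by 3.8 kcal/mol.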